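The molecule is drawn here: `CC1=C(C(=O)[O:6][CH:4]2[CH2:1][CH2:2][CH2:7][CH2:3][CH2:5]2)[C@@H](c2cccc(C(F)(F)F)c2)C2=C(CC(C)(C)CC2=O)N1` From the trifluoromethyl group at one end, the walk passes through a benzene ring to the saturated carbon of a dihydropyridine ring. This ring is fused to a dimethylcyclohexenone ring and carries a methyl group beside its nitrogen. The next step along the drawing is the ester carbonyl carbon, then O6, which is bonded to C4 of the cyclohexane ring. No bond forms or breaks: this is a cyclohexane ring passing out of its chair. The chain C4-C1-C2-C7-C3-C5 is the moving part, and C5 is also bonded to C4. OrbMol v2 (a neural network potential) yielded the structures and energies. In the chair, O6 on C4 is axial. The path starts from this chair, which need not be the lower one. The two minima are a chair and a twist-boat.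

The forecaster took the unsubstituted cyclohexane ring as the baseline, reasoning that leaving the chair meant crossing a half-chair-like region where torsions about C1-C2 and C3-C5 came towards eclipsing. It judged the axial start to be the less favourable chair, though only mildly, as oxygen is small at its attachment point and the carbonyl side pointed away from the axial hydrogens on C2 and C3. Moving to the twist-boat, it reasoned, relieved those contacts by giving O6 a roomier, almost equatorial site, and this trimmed both the barrier and the end energy a little below the baseline. The dihydropyridine with its trifluoromethylphenyl group was placed several bonds away beyond the ester link, free to swing and hardly coupled to the ring. A little dispersion contact with that group was allowed for in the axial start, and its loss offset part of the relief. The ester was assumed to keep its usual planar arrangement throughout, with the hydrogen on C4 roughly eclipsing the carbonyl. The forecast therefore settled on a barrier and an end state each a shade below those of the unsubstituted ring.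

Numbers mean gas-phase electronic energy, counted from the starting minimum, unless said otherwise. The calculation gave a climb of 11.2 kcal/mol in electronic energy to the saddle point. The barrier is that of one starting conformer. The guess for the barrier in electronic energy, 10.2 kcal/mol, proved 1.0 kcal/mol too low. The same step carries 11.3 kcal/mol as the free energy of activation at 298 K (Grimme's treatment of low modes). The potential was fitted to ωB97M-V with def2-TZVPD. The step ends 6.5 kcal/mol above its start in electronic energy. On the end minus the start in electronic energy the forecaster gave 5.0 kcal/mol, which is 1.5 kcal/mol too low. In free energy at 298 K the end lies at 5.6 kcal/mol against the start. The twist-boat then faces 4.7 kcal/mol in electronic energy for the reverse step. In the chair the ring's puckering amplitude is 0.56 Å, at the saddle point 0.57 Å, in the twist-boat 0.78 Å. The step ends short of the inverted chair, which was not computed.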